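On the board we have `C/[CH:6]=[CH:2]\N.N[N:1](N)[CH3:4]>>C[CH:6]([CH:2](N)[CH3:4])[N:1](N)N`. C2 carries an amino group and C6 carries a methyl group, with a double bond between them. N1 carries two amino groups and the methyl carbon C4. Reading across the arrow, C4 now sits on C2 and N1 sits on C6. So C4-C2 forms, N1-C6 forms, C4-N1 breaks, and C2-C6 drops to a single bond. That makes two bonds forming and one breaking, and at the transition state the reacting atoms make a ring of four atoms: N1, C4, C2 and C6.

From these structures the forecaster reasoned that a methyl group would be a poor migrating group. It expected C4 to pass through a five-coordinate, inverted arrangement between N1 and C2, and it expected that to make the barrier very high. The forecaster argued that the polarity of the partners would work against the step as well, since C6 would have to accept a nitrogen that should itself be electron rich. The forecaster expected C4-C2 to change before C4-N1, with the methyl transfer leading the climb. The forecaster reasoned that the transition state would sit midway, since the reaction should be close to thermoneutral. The forecaster pictured a path in two stages, methyl migration and then closure of N1 onto C6.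

We now walk the path from the reactant end, and we fix our terms on the board. The level is B3LYP-D3(BJ)/def2-SVP in the gas phase and the energies are given in electronic energy, unless something else is named; a barrier is counted from the complex of the two partners. Bond orders are Wiberg bond orders in the IAO basis and charges are IAO charges.

Let us watch N1 and C6 on the climb. 24% into the stretch of the path in which the bonds change, the electronic energy at B3LYP-D3(BJ)/def2-SVP in the gas phase stands at 52.4 kcal/mol above the complex of the two partners; C4-C2 is 2.74 Å long (bond order 0.01), N1-C6 is 1.81 Å long (0.45), C4-N1 is 1.47 Å long (0.97). The forecast that the methyl transfer would lead the climb, with N1 closing onto C6 afterwards, does not hold.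

Where does the transition state lie? The transition state lies at 65% of the stretch of the path in which the bonds change. The blind forecast that the transition state would be central does not hold: the three forming and breaking bonds have made 62% of their change in bond order at the transition state, on average: by that measure (under 40% early, over 60% late) it is late; where it lies on the way, in per cent of the stretch, is another measure.

How high does that saddle point stand? In the calculation we find a barrier of 88.3 kcal/mol in electronic energy above the complex of the two partners at ωB97M-V/def2-TZVP//B3LYP-D3(BJ)/def2-SVP in the gas phase. Right beside it stands a barrier of 84.1 kcal/mol in electronic energy above the complex of the two partners at B3LYP-D3(BJ)/def2-SVP in the gas phase. The blind forecast of 55.0 kcal/mol for the barrier in electronic energy above the complex of the two partners at B3LYP-D3(BJ)/def2-SVP in the gas phase came out 29.1 kcal/mol too low.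

Do the bonds change together or one after the other? Along the path N1-C6 changes before C4-C2. Now the pair C4-C2 and C4-N1. The blind forecast that C4-C2 would change before C4-N1 along the path stays open: the calculation does not settle it. The forecast that the path would run in two stages does not hold: along the path the bonds change in one stage.

On the descent we watch the bonds at C4. 97% into the stretch of the path in which the bonds change, the electronic energy at B3LYP-D3(BJ)/def2-SVP in the gas phase stands at 51.4 kcal/mol above the complex of the two partners; C4-C2 is 2.09 Å long (bond order 0.89), N1-C6 is 1.45 Å long (0.96), C4-N1 is 2.31 Å long (0.05). The point at 97% of that stretch is not the path's end: its energy stands 68.5 kcal/mol above the minimum at the product end of the path. The calculation gives a reaction energy in electronic energy between the minima at the two ends of the path at B3LYP-D3(BJ)/def2-SVP in the gas phase that comes to -17.1 kcal/mol. At this level the reaction is more downhill than the forecaster's guess of close to thermoneutral.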